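`c1ccc(-n2nnc(C[C:5](c3ccccc3)=[O:3])n2)cc1.[RuH2:1]<-1<-2(<-[P](C(C)C)(C(C)C)CC[NH:6]1CC[P]2(C(C)C)C(C)C)<-[C-]#[O+]`

The organic partner is a ketone, with O3 double-bonded to C5 and C5 bonded to a phenyl ring and to a methylene group that carries a phenyl-substituted tetrazole ring; it meets a ruthenium complex. The step reads `c1ccc(-n2nnc(C[C:5](c3ccccc3)=[O:3])n2)cc1.[RuH2:1]<-1<-2(<-[P](C(C)C)(C(C)C)CC[NH:6]1CC[P]2(C(C)C)C(C)C)<-[C-]#[O+]>>c1ccc(-n2nnc(C[C@@H:5](c3ccccc3)[O-:3])n2)cc1.[RuH+:1]<-1<-2(<-[C-]#[O+])<-[P](C(C)C)(C(C)C)CC[NH:6]2CC[P]1(C(C)C)C(C)C`. The step is the shift of a hydride from a pincer complex of ruthenium to a carbonyl group, as far as the ion pair. Arrows in the drawing mark ligands that give both electrons of the bond. The neural network potential OrbMol v2 supplied both geometries and energies. At the start the two molecules form a single complex. The ligands of Ru1 at the start include carbon monoxide and an amine pincer with two diisopropylphosphino arms. Ru1 also carries H1 and a second hydride, and H6 sits on N6. This is one step of the cycle, from a complex taken as formed. As the drawing has it, C5-H1 forms, and Ru1-H1 breaks.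

The forecaster was given the drawing, the kind of step, the method and a note on the starting form, but no number. The forecaster reasoned that H1, opposite the other hydride, a very strong donor, was weakly held by Ru1 and unusually hydridic, with both electron-rich phosphine arms adding to the push and the carbon monoxide withdrawing only modestly. It judged C5 activated by the phenyl ring and by the electron-poor tetrazolylmethyl group, which inductively stabilised the charge developing on O3. It expected H6 to stay on N6 and to hydrogen-bond to O3, orienting the substrate and stabilising the forming alkoxide, and it settled on a low barrier, with some charge separation still to be paid for in the gas phase. It reasoned that the ions, staying in close contact, repaid most of that cost through the hydrogen bond, Coulomb attraction and relief from the opposed hydrides, and it predicted a mildly uphill step with a shallow well. It supposed that the metal was left with an open site, perhaps partly filled by a weak contact. From the low barrier and modest endothermicity it inferred a roughly central, slightly early saddle point, with H1 only modestly moved from the metal and C5-H1 still long.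

At the top of the barrier C5-H1 reads 1.64 Å, and at the top of the barrier Ru1-H1 stands at 1.77 Å. For C5-H1 in the transition state the forecast stood at 1.55 Å, 0.09 Å too short, and the guess of 1.85 Å for Ru1-H1 in the transition structure lay 0.08 Å too long. O3···H6 is 1.93 Å at the top of the barrier, and N6-H6 is 1.03 Å at the top of the barrier. O3-C5 is 1.24 Å at the top of the barrier, and Ru1-N6 is 2.19 Å at the top of the barrier. The angle Ru1-H1-C5 measures 143° at the top of the barrier, and at the top of the barrier the angle N6-H6-O3 comes to 156°. At the end H6 is still on N6 and holds O3, and the two ions lie together as a pair. The drawing leaves it out, but at the end H1 is still held by Ru1 as well. Bond lengths at the start and the end are left out, as too few were checked. OrbMol v2 was fitted to ωB97M-V/def2-TZVPD, and a small network trained at this level on similar steps corrected the electronic energies. Electronic energies include no zero-point energy, and a hydrogen moves in this step. Values are gas-phase electronic energy, counted from the starting form. The step passes over a barrier of 9.5 kcal/mol. Just one starting arrangement and conformer of the partners was followed. For the barrier the guess stood at 9.0 kcal/mol, 0.5 kcal/mol too low. The second minimum sits 3.2 kcal/mol above the first, and on end minus start the forecaster named 4.0 kcal/mol, which is 0.8 kcal/mol too high.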